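Notes for later, starting from the drawings and nothing else.

The first partner is `C=C/[CH:8]=[N+:4](/C)[O-:5]`. C8 carries a vinyl group and one hydrogen and is double-bonded to N4. N4 carries a methyl group and O5, with the formal positive charge on N4 and the formal negative charge on O5. The second partner is `C/[CH:3]=[CH:6]/C=O`. C3 and C6 share the double bond, C3 carries a methyl group, and C6 carries the formyl group.

The drawn product is `C=C[C@@H:8]1[N:4](C)[O:5][C@H:6](C=O)[C@H:3]1C`. Two bonds form, C8-C3 and O5-C6, so a ring closes. Walking round it gives C8, N4, O5, C6, C3, which makes five ring atoms. C8-N4 drops to a single bond, and C3-C6 drops to a single bond. N4 and O5 stay bonded. The vinyl group hangs on C8 outside the ring, the formyl group hangs on C6, and the methyl group hangs on C3. The carbonyl of the formyl group is drawn the same on both sides of the arrow.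

As drawn, from left to right, this step is a 1,3-dipolar cycloaddition of a nitrone to an alkene.

The transition state here is exo, with the formyl group as reference, and s-cis.

Conventions, so I don't lose them. The setting, unless another is named: electronic energy, B3LYP-D3(BJ)/def2-SVP, the gas phase, with a barrier measured from the complex of the two partners. Bond orders are Wiberg bond orders in the IAO basis.

Now along the path. The atoms to watch are C8 and C3 in one pair, O5 and C6 in the other. 24% into the stretch of the path in which the bonds change, the electronic energy at B3LYP-D3(BJ)/def2-SVP in the gas phase stands at 13.3 kcal/mol above the complex of the two partners; C8-C3 is 2.31 Å long (bond order 0.20), O5-C6 is 2.35 Å long (0.14).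

Where does the transition state lie? The transition state lies at 46% of the stretch of the path in which the bonds change.

How high is it? The saddle point comes with a barrier of 18.7 kcal/mol at B3LYP-D3(BJ)/def2-SVP in the gas phase, in electronic energy, above the complex of the two partners. Next to that stands a barrier of 20.9 kcal/mol at ωB97M-V/def2-TZVP//B3LYP-D3(BJ)/def2-SVP in the gas phase, in electronic energy, above the complex of the two partners.

Do C8-C3 and O5-C6 change together or one after the other? Along the path C8-C3 changes before O5-C6. In the calculation, C8-C3 reaches half of its change at 44% of the stretch of the path in which the bonds change, and O5-C6 reaches half of its change at 63% of that stretch. The path runs in one stage.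

Now back to C8-C3 and O5-C6. 50% into the stretch of the path in which the bonds change, the electronic energy at B3LYP-D3(BJ)/def2-SVP in the gas phase stands at 18.4 kcal/mol above the complex of the two partners; C8-C3 is 1.93 Å long (bond order 0.58), O5-C6 is 2.16 Å long (0.36).

From the point at 50% of that stretch the energy has 31.2 kcal/mol yet to fall to the minimum at the product end of the path. The calculation gives a -12.8 kcal/mol reaction energy at B3LYP-D3(BJ)/def2-SVP in the gas phase, in electronic energy, between the minima at the two ends of the path. On the same geometries the more reliable ωB97M-V/def2-TZVP gives this step a reaction energy of -23.0 kcal/mol.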